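I start with the drawing, `C[C:8]1=[O+:2][N:6]=[C:4]([O-])[C@@H:1]1C`. C1 carries a hydrogen and a methyl group and is bonded to both C8 and C4. C8 bears a methyl group and is drawn with a double bond to the positively charged O2. O2 is joined to N6. N6 is double-bonded to C4, and C4 holds the negatively charged oxygen.

Now the product, `C/[C:8]([O:2][N:6]=[C:4]=O)=[CH:1]\C`. The chain is open. C1-C4 breaks, that is plain from the two drawings. C8-C1 rises to a double bond. C8-O2 drops to a single bond. C4 ends with a double bond to the outer oxygen, and both formal charges are gone. At the saddle point the reacting atoms form a ring of five atoms.

I fix my footing. The saddle point and the minima on both sides were optimised at B3LYP-D3(BJ)/def2-SVP. Every other level is a single point on those structures.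

What is open? How high is the climb to the saddle point? How does the number move when I change the level and keep the structures? What does the dispersion term do to it?

I need a convention for the numbers: energies are given in electronic energy at B3LYP-D3(BJ)/def2-SVP in the gas phase, unless something else is named, and a barrier is counted from the minimum at the reactant end of the path.

Barriers come next, one level after another. The calculation says that, keeping the structures of the saddle point and of the minima on both sides as B3LYP-D3(BJ)/def2-SVP gave them, the barrier in electronic energy above the minimum at the reactant end of the path in the gas phase is 14.1 kcal/mol at B3LYP-D3(BJ)/def2-SVP, 14.1 kcal/mol at B3LYP/def2-SVP and 15.4 kcal/mol at M06-2X/def2-TZVP.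

Next the reaction energies. For the ring opening the calculation gives a reaction energy in electronic energy between the minima at the two ends of the path at B3LYP-D3(BJ)/def2-SVP in the gas phase that comes to -2.4 kcal/mol. The second entry for this step is a reaction energy in electronic energy between the minima at the two ends of the path at B3LYP/def2-SVP//B3LYP-D3(BJ)/def2-SVP in the gas phase that comes to -4.2 kcal/mol. The third is a reaction energy in electronic energy between the minima at the two ends of the path at M06-2X/def2-TZVP//B3LYP-D3(BJ)/def2-SVP in the gas phase that comes to -3.0 kcal/mol.

Now the shifts against the geometry's own level. The calculation finds that, at B3LYP-D3(BJ)/def2-SVP, in electronic energy, the D3(BJ) dispersion term moves the barrier, counted from the minimum at the reactant end of the path, by 0.1 kcal/mol, which counts as about the same. For the remaining level it finds that, in electronic energy in the gas phase, the change from B3LYP-D3(BJ)/def2-SVP to M06-2X/def2-TZVP//B3LYP-D3(BJ)/def2-SVP raises the barrier, counted from the minimum at the reactant end of the path, by 1.3 kcal/mol.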